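`CO[C:4]1=[CH:9][S:6][C:5](C)(C)[CH:3]=[CH:2]1`

The question is how high the barrier of this ring opening stands and on what that number depends. The drawn ring has six atoms. C5 carries two methyl groups and is bonded to S6 and C3. C4 carries a methoxy group and is bonded to C9, and C9 bears one hydrogen and is bonded to S6. The step as drawn is `CO[C:4]1=[CH:9][S:6][C:5](C)(C)[CH:3]=[CH:2]1>>CO/[C:4]([CH:9]=[S:6])=[CH:2]/[CH:3]=[C:5](C)C`.

The step drawn here, read from left to right, is a six-electron ring opening of a 2H-thiopyran, in which the bond from sulfur to the saturated ring carbon breaks, to an open-chain thiocarbonyl compound with a cis middle double bond.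

S6-C5 breaks. S6-C9, C5-C3 and C2-C4 each rise to a double bond, while C3-C2 and C4-C9 each drop to a single bond.

The forecaster reasoned that the two methyl groups made S6-C5 a tertiary bond, weaker than an ordinary one. It expected the new double bond at C5, with those methyl groups on it, to help the open form. The forecaster judged the carbon-sulfur double bond at C9 to be a weak pi bond. It concluded that the exchange of bonds would not be strongly favourable, and it expected the opening to cost energy. The forecaster thought the weak breaking bond would keep the barrier down. It expected the energy cost of the opening to push the transition state up.

Numbers now enter: the level is ωB97M-V/def2-TZVP//B3LYP-D3(BJ)/def2-SVP in the gas phase, the energies are given in electronic energy and a barrier is counted from the reactant at its lowest located minimum, unless something else is named. The calculation places the saddle point at a 33.9 kcal/mol barrier at ωB97M-V/def2-TZVP//B3LYP-D3(BJ)/def2-SVP in the gas phase, in electronic energy, above the reactant at its lowest located minimum.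

The blind forecast of 28.0 kcal/mol for the barrier in electronic energy above the reactant at its lowest located minimum at ωB97M-V/def2-TZVP//B3LYP-D3(BJ)/def2-SVP in the gas phase lies 5.9 kcal/mol under the calculated value.

Now the kind of energy. The next entry in the sequence is a 32.2 kcal/mol barrier at ωB97M-V/def2-TZVP//B3LYP-D3(BJ)/def2-SVP in the gas phase, in electronic energy with zero-point energy, above the reactant at its lowest located minimum. Enthalpy gives a 32.4 kcal/mol barrier at ωB97M-V/def2-TZVP//B3LYP-D3(BJ)/def2-SVP in the gas phase, in enthalpy, above the reactant at its lowest located minimum. Free energy brings a 31.8 kcal/mol barrier at ωB97M-V/def2-TZVP//B3LYP-D3(BJ)/def2-SVP in the gas phase, in free energy (harmonic, 1 atm), above the reactant at its lowest located minimum. The treatment of low modes enters with a 31.8 kcal/mol barrier at ωB97M-V/def2-TZVP//B3LYP-D3(BJ)/def2-SVP in the gas phase, in free energy (low modes after Grimme, 1 atm), above the reactant at its lowest located minimum.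

The standard state of a free energy is the reference concentration or pressure to which each dissolved species is referred. The change of standard state yields a 31.8 kcal/mol barrier at ωB97M-V/def2-TZVP//B3LYP-D3(BJ)/def2-SVP in the gas phase, in free energy (harmonic, 1 M), above the reactant at its lowest located minimum. With the low modes treated as well, the calculation reaches a 31.8 kcal/mol barrier at ωB97M-V/def2-TZVP//B3LYP-D3(BJ)/def2-SVP in the gas phase, in free energy (low modes after Grimme, 1 M), above the reactant at its lowest located minimum.

The count may also start elsewhere. Taken from the end of the path itself, it comes to a 33.9 kcal/mol barrier at ωB97M-V/def2-TZVP//B3LYP-D3(BJ)/def2-SVP in the gas phase, in electronic energy, above the minimum at the reactant end of the path.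

The path leads to the open chain. The opening has a reaction energy of 20.1 kcal/mol at B3LYP-D3(BJ)/def2-SVP in the gas phase, in electronic energy, between the minima at the two ends of the path. It also has a reaction energy of 26.7 kcal/mol at ωB97M-V/def2-TZVP//B3LYP-D3(BJ)/def2-SVP in the gas phase, in electronic energy, between the minima at the two ends of the path. The step shows a reaction energy of 20.4 kcal/mol at ωB97M-V/def2-TZVP//B3LYP-D3(BJ)/def2-SVP in the gas phase, in electronic energy, between the reactant and the product, each at its lowest located minimum.

The blind forecast of 6.0 kcal/mol for the reaction energy in electronic energy between the reactant and the product, each at its lowest located minimum at ωB97M-V/def2-TZVP//B3LYP-D3(BJ)/def2-SVP in the gas phase lies 14.4 kcal/mol under the calculated value.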